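`C1CC1[c:2]1[n:11][n:9][cH:3][n:4][n:1]1.[CH:8]#[CH:6]>>C1CC1[C@@:2]12[N:11]=[N:9][C@@H:3]([N:4]=[N:1]1)[CH:8]=[CH:6]2`

`c1coc(-[c:2]2[n:11][n:9][cH:3][n:4][n:1]2)n1.[CH:8]#[CH:6]>>c1coc([C@@:2]23[N:11]=[N:9][C@@H:3]([N:4]=[N:1]2)[CH:8]=[CH:6]3)n1`

The two reactions drawn here belong to one class: read from left to right, each is a Diels-Alder reaction of an azine with an alkyne.

The single change between the cyclopropyl member and the oxazol-2-yl member is the group on C2. In the cyclopropyl member that group is a three-membered carbon ring. In the oxazol-2-yl member it is a five-membered ring holding one oxygen and one nitrogen, tied on through the carbon between those two atoms. Every other atom of the drawing is the same in both members. Each azine is a six-membered ring of two carbons and four nitrogens, running C2, N11, N9, C3, N4, N1, and C3 carries a hydrogen. The partner in both is ethyne, with C6 and C8 joined by a triple bond. Two bonds form: C3-C8 and C2-C6. No bond breaks as drawn. N4-N1 and N9-N11 rise to double bonds; C3-N4, N1-C2, C3-N9 and N11-C2 drop to single bonds; C8-C6 drops to a double bond. The changed group sits directly on C2, an atom that gains a bond. Each product is a bicycle with C2 and C3 as bridgeheads, linked by three two-atom bridges, N1 with N4, N11 with N9 and C6 with C8, each bridge a double bond.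

For either member a barrier is the height above the separated molecules; a gap is called only where it is larger than 1.0 kcal/mol; every barrier below is an electronic energy at B3LYP-D3(BJ)/def2-SVP; one set of geometries, from the gas phase, serves both media.

The cyclopropyl member's barrier stands at 14.8 kcal/mol and the oxazol-2-yl member's at 12.8 kcal/mol in the gas phase; the oxazol-2-yl member's is the lower by 2.0 kcal/mol.

For the cyclopropyl member the barrier in a conductor-like polarizable continuum model of toluene is 15.0 kcal/mol, for the oxazol-2-yl member it is 14.8 kcal/mol, a gap of 0.2 kcal/mol: too close to call.

The change from the gas phase to the conductor-like model of toluene moves the cyclopropyl member's barrier by +0.2 kcal/mol and the oxazol-2-yl member's by +2.0 kcal/mol; the oxazol-2-yl member's barrier less the cyclopropyl member's makes a gap of -2.0 kcal/mol before the change and of -0.2 kcal/mol after, a move of 1.8 kcal/mol.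

Taking the counted pairs of the class together, 50 pairs of 50 reactions, 0.3 kcal/mol is the median size of a barrier's move and 0.3 kcal/mol that of a gap's; eight of ten gaps move by 0.6 kcal/mol or less; where the gap is called in the gas phase, in 22 pairs, the order holds in the conductor-like model of toluene in 16, turns in none and is too close to call in 6; this pair is one of those counted.

When a further pair of the class is taken up, the gap in the conductor-like model of toluene is estimated as the gap in the gas phase, plus or minus 0.6 kcal/mol in eight cases of ten; a barrier by itself moves by 0.3 kcal/mol in the median, no further than a gap (0.3 kcal/mol); the 0.6 kcal/mol comes from the spread of the gaps' moves and says nothing of the error of the continuum model.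

Worked on this pair: a move of 1.8 kcal/mol, beyond the allowance of 0.6 kcal/mol; the pair's order, called in the gas phase, comes too close to call in the conductor-like model of toluene.

How often such an estimate holds was counted on some computed cases of the class; for further cases it may hold less often.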